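A: The step as drawn: `[NH+:1](=[C:3](/c1ccc(cc1)F)C)/c1c(c(Nc2cccc(c2)OC)n[nH]1)C#N.c1[nH:4][c:7](C)[cH:2]c1.c1cccc(c1)OP([O-])(=O)Oc1ccccc1>>c1c(cc(cc1)OC)Nc1c(c([nH]n1)[NH:1][C@:3](c1ccc(cc1)F)([C@H:2]1[C:7](C)=[NH+:4]C=C1)C)C#N.c1cc(ccc1)OP(=O)([O-])Oc1ccccc1`. C3 carries a methyl group and a fluorophenyl ring, and a double bond joins it to N1. N1 bears a hydrogen and the formal positive charge, and it sits on a ring carbon whose neighbour holds the cyano group.

B: And the other partner?

A: In the pyrrole, C2 is a ring carbon bearing a hydrogen. Its neighbour C7 carries the methyl group and is bonded to N4, the ring nitrogen with its own hydrogen. The diphenyl phosphate stands unchanged on both sides.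

What happens here is an addition of an indole or pyrrole to an iminium ion, with a phosphate beside both.

B: Which bonds change?

A: One bond forms, C3-C2. N1-C3 becomes single, C2-C7 falls to a single bond, and C7-N4 becomes a double bond. In the product, C2 carries the new substituent and its hydrogen, and the formal positive charge stands on N4.

B: So what is open: how long is C3-C2 in the transition structure, and how far has it formed there?

A: For the numbers that answer this, bond orders are Wiberg values, computed with GFN2-xTB. The calculation yields C3-C2 at 2.11 Å in the transition structure and C3-C2 with a bond order of 0.37.

B: And the three bonds that change their order?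

A: The same optimised structure holds N1-C3 with a bond order of 1.31, C2-C7 with a bond order of 1.25 and C7-N4 with a bond order of 1.41.

B: How long is the new bond in the product?

A: The computed structure there has a C3-C2 distance of 1.58 Å at the path's product end.

B: How high does the barrier lie, and where does the step end?

A: For the energies, numbers mean gas-phase free energy (low modes treated after Grimme, 1 atm and 298 K), measured from the path's first minimum, unless noted; at the start of the path the molecules form one complex. The origin of energies and geometries is OrbMol v2, which is a neural network potential. The step has a barrier of 14.4 kcal/mol. Beside it stands a reaction energy of 6.5 kcal/mol from one end of the path to the other, with the products still together as an ion pair. The barrier comes from a single starting conformer. The potential was fitted to ωB97M-V in def2-TZVPD. One shift fitted to DFT on steps of this kind raised the energy of the saddle point by four tenths of a kcal/mol.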